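`CC(C)[N:6]=[N+:3]=[N-:7].COC[C:9]#[CH:2]`

The bonds to be made are N6-C2 and N7-C9, as the reaction drawn shows: `CC(C)[N:6]=[N+:3]=[N-:7].COC[C:9]#[CH:2]>>COC[c:9]1[n:7][n:3][n:6](C(C)C)[cH:2]1`. N6 bears the isopropyl group and bonds to C2, the terminal carbon of the alkyne, which keeps its hydrogen; the other end of the azide, N7, bonds to C9, which bears the methoxymethyl group. N6-N3, N3-N7 and C2-C9 remain as links of the new ring, and their computed bond orders go down along the path. The product carries a ring of five atoms, three of them nitrogen and two carbon. As drawn, from left to right, this step is a 1,3-dipolar cycloaddition of an azide to an alkyne.

How high is the barrier of this step? From which starting point is it counted, and how far does the number move with the level of theory and with the surrounding medium? A number needs a convention, and here energies are given in electronic energy at ωB97M-V/def2-TZVP//B3LYP-D3(BJ)/def2-SVP in the gas phase and a barrier is counted from the separated molecules, unless something else is named. On that convention the step has a barrier that comes to 18.2 kcal/mol in electronic energy above the separated molecules at ωB97M-V/def2-TZVP//B3LYP-D3(BJ)/def2-SVP in the gas phase.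

A second zero is available: the minimum at the reactant end of the path, the complex of the two partners. The same saddle point also carries a barrier that comes to 21.3 kcal/mol in electronic energy above the complex of the two partners at ωB97M-V/def2-TZVP//B3LYP-D3(BJ)/def2-SVP in the gas phase. The distance between the two zeros comes next. Counted from the complex of the two partners the barrier in electronic energy at B3LYP-D3(BJ)/def2-SVP in the gas phase is 4.5 kcal/mol higher than counted from the separated molecules. The depth of the complex is no sharp number here: in a double-zeta basis close partners borrow each other's basis functions, and that lowers both the complex and the transition state by a few kcal/mol against the separated molecules.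

The structures can now stay fixed while the method changes. Level after level on the same structures (the saddle point and the minima on both sides, from B3LYP-D3(BJ)/def2-SVP), the barrier in electronic energy above the separated molecules in the gas phase reads 12.5 kcal/mol at B3LYP-D3(BJ)/def2-SVP, 11.5 kcal/mol at B3LYP-D3(BJ)/6-31G(d), 16.4 kcal/mol at B3LYP-D3(BJ)/def2-TZVP, 18.2 kcal/mol at ωB97X-D/6-311+G(d,p) and 18.2 kcal/mol at ωB97M-V/def2-TZVP. Each of these values can then be set beside the one from the method of the geometries. Going from B3LYP-D3(BJ)/def2-SVP to B3LYP-D3(BJ)/6-31G(d)//B3LYP-D3(BJ)/def2-SVP, in electronic energy in the gas phase, moves the barrier, counted from the separated molecules, by 1.0 kcal/mol: the two values count as about the same. In the second comparison, going from B3LYP-D3(BJ)/def2-SVP to B3LYP-D3(BJ)/def2-TZVP//B3LYP-D3(BJ)/def2-SVP, in electronic energy in the gas phase, raises the barrier, counted from the separated molecules, by 3.9 kcal/mol. In the third, going from B3LYP-D3(BJ)/def2-SVP to ωB97X-D/6-311+G(d,p)//B3LYP-D3(BJ)/def2-SVP, in electronic energy in the gas phase, raises the barrier, counted from the separated molecules, by 5.7 kcal/mol.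

The surroundings are the last thing varied, through two continuum treatments for each of two solvents. The barrier, counted from the separated molecules, rises by 1.7 kcal/mol on the way from the gas phase into a conductor-like polarizable continuum model of acetonitrile, at B3LYP-D3(BJ)/def2-SVP, in electronic energy, whereas the barrier, counted from the separated molecules, moves by 0.4 kcal/mol on the way from the gas phase into the SMD (solvation model based on density) continuum model of acetonitrile, at B3LYP-D3(BJ)/def2-SVP, in electronic energy: the two values count as about the same. For the other solvent, the barrier, counted from the separated molecules, moves by 1.0 kcal/mol on the way from the gas phase into a conductor-like polarizable continuum model of toluene, at B3LYP-D3(BJ)/def2-SVP, in electronic energy: the two values count as about the same, whereas the barrier, counted from the separated molecules, moves by 0.4 kcal/mol on the way from the gas phase into the SMD (solvation model based on density) continuum model of toluene, at B3LYP-D3(BJ)/def2-SVP, in electronic energy: the two values count as about the same.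

Where does the step lead? The path ends at `COCc1cn(C(C)C)nn1`. The step shows a reaction energy that comes to -72.0 kcal/mol in electronic energy between the minima at the two ends of the path at B3LYP-D3(BJ)/def2-SVP in the gas phase. It also shows a reaction energy that comes to -73.2 kcal/mol in electronic energy between the minima at the two ends of the path at ωB97M-V/def2-TZVP//B3LYP-D3(BJ)/def2-SVP in the gas phase.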